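The reactant end of the path holds two molecules. One is an azide, `COC(=O)[N:9]=[N+:1]=[N-:6]`, a chain of three nitrogen atoms, N9, N1 and N6, with the ester group attached through its carbonyl carbon to N9. As drawn, N1 carries the positive formal charge and N6 the negative one. The other is an alkyne, `C[C:2]#[C:8]c1ccco1`, whose triple bond C8-C2 carries a methyl group on C2 and a furan ring on C8. Drawn as a whole, the reaction is `COC(=O)[N:9]=[N+:1]=[N-:6].C[C:2]#[C:8]c1ccco1>>COC(=O)[n:9]1[n:1][n:6][c:2](C)[c:8]1-c1ccco1`. As drawn, from left to right, this step is a 1,3-dipolar cycloaddition of an azide to an alkyne.

Reading the two sides against each other, two bonds form: N9-C8 joins the nitrogen that holds the ester group to the carbon that holds the furan ring, and N6-C2 joins the terminal nitrogen to the carbon that holds the methyl group. Each end of the nitrogen chain takes one carbon as a new partner, and each carbon of the triple bond takes one nitrogen. The product contains a five-membered ring made of three nitrogen atoms and two carbon atoms. In the drawing, C8-C2 is a triple bond on the left and a ring bond on the right; N1-N6 links the central and the terminal nitrogen on the left and two ring atoms on the right. The drawing leaves open how the path runs between the two sides.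

The setting, unless another is named: electronic energy, B3LYP-D3(BJ)/def2-SVP, the gas phase, with a barrier measured from the complex of the two partners. Bond orders are Wiberg bond orders in the IAO basis.

Where does the transition state lie? 26% of the stretch of the path in which the bonds change lies before the transition state. The distances to read are those between N9 and C8 and between N6 and C2. 25% of the way along the stretch of the path in which the bonds change, the electronic energy at B3LYP-D3(BJ)/def2-SVP in the gas phase lies 22.2 kcal/mol above the complex of the two partners; N9-C8 measures 2.34 Å (bond order 0.19), N6-C2 measures 2.07 Å (0.34).

How high is the barrier? The step has a 22.3 kcal/mol barrier at B3LYP-D3(BJ)/def2-SVP in the gas phase, in electronic energy, above the complex of the two partners. Beside it stands a 27.1 kcal/mol barrier at ωB97M-V/def2-TZVP//B3LYP-D3(BJ)/def2-SVP in the gas phase, in electronic energy, above the complex of the two partners.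

How far have the two forming bonds come at the transition state? At the transition state the two forming bonds stand, on average, at 22% of their change in bond order; under 40% counts as early and over 60% as late, so it is early; the per cent of the stretch measures something else, the place on the way.

Do N6-C2 and N9-C8 change together or one after the other? Along the path N6-C2 changes before N9-C8. Each bond has its own mark on the way: N6-C2 reaches half of its change at 42% of the stretch of the path in which the bonds change, and N9-C8 reaches half of its change at 62% of that stretch. The path has a single stage.

The same four atoms, N9, C8, N6 and C2, remain the ones to read. 100% of the way along the stretch of the path in which the bonds change, the electronic energy at B3LYP-D3(BJ)/def2-SVP in the gas phase lies 36.5 kcal/mol below the complex of the two partners; N9-C8 measures 1.47 Å (bond order 1.10), N6-C2 measures 1.38 Å (1.25). The path goes on beyond the point at 100% of that stretch: the energy there is still 18.2 kcal/mol above the minimum at the product end of the path. Overall the calculation finds a reaction energy of -54.7 kcal/mol at B3LYP-D3(BJ)/def2-SVP in the gas phase, in electronic energy, between the minima at the two ends of the path.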